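`FC(F)(F)O/[CH:9]=[CH:2]/[CH2:4][B:7](Cl)Cl>>FC(F)(F)O[C@@H:9]([CH:2]=[CH2:4])[B:7](Cl)Cl`

`N#CC/[CH:9]=[CH:2]/[CH2:4][B:7](Cl)Cl>>N#CC[C@H:9]([CH:2]=[CH2:4])[B:7](Cl)Cl`

One class holds both reactions shown: taken from left to right as drawn, either one is a 1,3-borotropic shift of an allylboron compound.

Single change between the two structures: the group on C9, a trifluoromethoxy group in the trifluoromethoxy member and a cyanomethyl group in the cyanomethyl member. Left-hand side of each reaction: an open chain with a trans double bond between C9 and C2, then the methylene carbon C4, and on C4 the boron B7 with its two chlorines. Right-hand side of each: B7 sits on C9, and the chain ends in a terminal methylene at C4, so C9 now carries boron, the varied group, one hydrogen and C2, four different substituents. Bond changes, the same for both members: B7-C9 forms, B7-C4 breaks, C4-C2 rises to a double bond, C2-C9 drops to a single bond. Note for later on where the varied group sits: on C9 on both sides, so directly on an atom whose bonds change. On the left C9 has no bond to boron, and the group stands at the chain end opposite B7. On the right the group shares C9 with B7. In the trifluoromethoxy member oxygen is the atom attached to C9; in the cyanomethyl member a methylene carbon is, with the cyano group on that carbon.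

Reactants and products keep the structures optimised at B3LYP-D3(BJ)/def2-SVP, where their harmonic frequencies are computed as well; right-hand side less left-hand side, taken between the reactant and the product, each at its lowest located minimum: that is either member's reaction energy; the level B3LYP-D3(BJ)/def2-SVP and the gas phase are common to the four reaction energies; two reaction energies within 1.0 kcal/mol of each other are too close to call; otherwise the more negative one is named as the lower; in the free energies the temperature is 298.15 K and each molecule is an ideal gas at 1 atm.

In electronic energy the reaction energy of the trifluoromethoxy member is 3.8 kcal/mol and that of the cyanomethyl member 1.7 kcal/mol, so that the cyanomethyl member lies 2.1 kcal/mol lower.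

Taken in free energy, the reaction energy is 4.8 kcal/mol in the trifluoromethoxy member's case and 2.8 kcal/mol in the cyanomethyl member's: the cyanomethyl member is lower in reaction energy by 2.0 kcal/mol.

Subtracting the trifluoromethoxy member's reaction energy from the cyanomethyl member's gives the energy of a formal exchange: the cyanomethyl member's reaction forwards, the trifluoromethoxy member's backwards.

As the kind of energy changes, the trifluoromethoxy member's reaction energy shifts by +1.0 kcal/mol, the cyanomethyl member's by +1.1 kcal/mol; the difference reads -2.1 kcal/mol in electronic energy and -2.0 kcal/mol in free energy and so changes by 0.1 kcal/mol.

The count for this class covers 128 pairs built from 93 reactions: this change of the kind of energy shifts a reaction energy by 0.7 kcal/mol and the difference within a pair by 1.3 kcal/mol, median sizes; in eight pairs out of ten the difference changes by at most 2.0 kcal/mol; ranking is possible in electronic energy for 103 pairs: in free energy the ranking comes out the same in 96, opposite in none, too close to call in 7; the pairs counted for the class include this pair.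

For one more pair from the class, no correction is applied: the difference in electronic energy is taken over in free energy, and eight times out of ten that misses by 2.0 kcal/mol or less; the ranking is kept in 96 of 103 ranked pairs; for a single reaction energy the median shift, 0.7 kcal/mol, is not above the 1.3 kcal/mol by which a difference changes; the counts compare one setting with the other and give no verdict on the harmonic treatment.

In this pair the difference changes by 0.1 kcal/mol, within the rule's 2.0 kcal/mol; and the cyanomethyl member keeps the lower reaction energy from electronic energy to free energy.

How often such an estimate holds was counted on some computed cases of the class; for further cases it may hold less often.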